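The nitrone `C/[CH:9]=[N+:6](/C)[O-:1]` carries a methyl group and a hydrogen on C9, and C9 is doubly bonded to N6. N6 bears the second methyl group and the oxygen O1; as drawn, N6 has a formal positive charge and O1 a formal negative charge. The new bonds start at C9 and O1, with N6 between them. The other reactant, `CO[C:2]#[CH:8]`, is a terminal alkyne: C8 carries a hydrogen, and C2 carries a methoxy group, whose oxygen is bonded directly to the triple bond. The two alkyne carbons are not alike, and two pairings of the ends can be drawn.

One pairing joins the carbon bearing the methoxy group to the nitrone carbon: `C/[CH:9]=[N+:6](/C)[O-:1].CO[C:2]#[CH:8]>>CO[C:2]1=[CH:8][O:1][N:6](C)[C@@H:9]1C`. Here C9-C2 forms and O1-C8 forms; this is the path called substituted carbon at carbon. The other pairing turns the alkyne round: `C/[CH:9]=[N+:6](/C)[O-:1].CO[C:2]#[CH:8]>>CO[C:2]1=[CH:8][C@H:9](C)[N:6](C)[O:1]1`. Now C9-C8 forms and O1-C2 forms, and this is the path called substituted carbon at oxygen. On both paths two bonds form, and a ring of five atoms closes from C9, N6, O1 and the two alkyne carbons. In each product C9-N6 drops to a single bond, and the former triple bond between C2 and C8 is a double bond, with the methoxy group still on C2. In the ring from the substituted carbon at oxygen path, C2 carries two oxygens, O1 and the methoxy oxygen, and C8 is bonded to C9. In the ring from the substituted carbon at carbon path, C2 is bonded to C9 and to the methoxy oxygen, and C8 to O1.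

The forecaster reasoned that the methoxy group would push density from its oxygen lone pair onto C8. It reasoned that C8 would then be the nucleophilic end of the alkyne and that C2 would be relatively electron poor. The forecaster reasoned that the controlling interaction would join the filled orbital of the alkyne to the empty orbital of the nitrone, and that this empty orbital would have its larger lobe on carbon. That pairing should join C8 to C9 and C2 to O1. The forecaster argued that positive charge building at C2 would be delocalised onto the methoxy oxygen. The rival pairing was thought to force the electron-poor C2 onto the nitrone carbon and to set the methoxy group against the methyl group on C9. Both effects should point the same way. The forecaster expected that the substituted carbon at oxygen path would have the lower barrier, and that the gap between the two barriers would be clear.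

Unless something else is named, barriers are counted from the separated molecules and given in electronic energy, in the gas phase, at ωB97M-V/def2-TZVP//B3LYP-D3(BJ)/def2-SVP. For the ranking of the two paths, the blind forecast that the substituted carbon at oxygen path would have the lower barrier holds: the barrier in electronic energy above the separated molecules at ωB97M-V/def2-TZVP//B3LYP-D3(BJ)/def2-SVP in the gas phase on the substituted carbon at carbon path, 15.1 kcal/mol, is higher than that on the substituted carbon at oxygen path, 12.7 kcal/mol. The blind forecast of 4.0 kcal/mol for the gap by which the substituted carbon at oxygen path would lie below the other, both barriers taken in electronic energy above the separated molecules at ωB97M-V/def2-TZVP//B3LYP-D3(BJ)/def2-SVP in the gas phase, came out 1.6 kcal/mol too large, which counts as a hit.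

Set side by side, the barrier in electronic energy above the separated molecules at ωB97M-V/def2-TZVP//B3LYP-D3(BJ)/def2-SVP in the gas phase of the substituted carbon at carbon path lies 2.4 kcal/mol above that of the substituted carbon at oxygen path. The substituted carbon at oxygen path is favoured over the substituted carbon at carbon path, of the paths computed.

What do the two transition states look like? At each of them the reacting atoms form a ring of five atoms. The bond orders are of Wiberg's kind, in the IAO basis, at B3LYP-D3(BJ)/def2-SVP. The transition state is early in both paths. How far have the forming bonds come? C9-C2 has made 34% of its change in bond order at the transition state of the substituted carbon at carbon path, and O1-C8 has made 26% of its change in bond order. The rival saddle point has its own pair: C9-C8 has made 32% of its change in bond order at the transition state of the substituted carbon at oxygen path, and O1-C2 has made 24% of its change in bond order. The two paths are about the same in the mean share of their change in bond order that the two forming bonds have made and the synchronicity, all at the transition state.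

The two paths end in different rings, `COC1=C[C@H](C)N(C)O1` and `COC1=CON(C)[C@@H]1C`. Their energies relative to the starting molecules are a separate question: the reaction energy in electronic energy between the separate, relaxed molecules of the two sides at ωB97M-V/def2-TZVP//B3LYP-D3(BJ)/def2-SVP in the gas phase on the substituted carbon at oxygen path, -60.3 kcal/mol, is lower than that on the substituted carbon at carbon path, -52.8 kcal/mol. The barriers can also be read with the method that supplied the geometries: the barrier in electronic energy above the separated molecules at B3LYP-D3(BJ)/def2-SVP in the gas phase on the substituted carbon at oxygen path, 7.1 kcal/mol, is lower than that on the substituted carbon at carbon path, 9.9 kcal/mol.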